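I start with the drawing. The alcohol is `C[CH2:9][OH:5]`. Its C9 carries a methyl group, O5, H9 and one further hydrogen, and O5 carries H5. One member has the ketone `[O:8]=[C:1](C1OCCO1)C(F)(F)F`. Its C1 carries O8, a trifluoromethyl group and a 1,3-dioxolan-2-yl group. The other member has the ketone `[O:8]=[C:1](C1CC1)C(F)(F)F`. The trifluoromethyl group stays, and a cyclopropyl group takes the other place on C1.

The reaction as drawn is `C[CH2:9][OH:5].FC(F)(F)[C:1](C1OCCO1)=[O:8]>>C[CH:9]=[O:5].FC(F)(F)[C@H:1](C1OCCO1)[OH:8]`. I read it atom by atom. H9 moves from C9 to C1. H5 moves from O5 to O8. H9-C1 and H5-O8 form. H9-C9 and O5-H5 break. The cyclopropyl member changes the same four bonds. The varied group sits right on C1, an atom that gains a bond.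

Before any number, I take the forecast made blind from the structures. The forecaster reasoned that the barrier hangs on how electrophilic C1 is. It also reasoned that the ketone gives something up when C1 turns pyramidal. The forecaster expected the acetal carbon of the 1,3-dioxolan-2-yl group to pull density from C1. That pull should make the carbonyl a better hydride acceptor. The forecaster expected the cyclopropyl ring to donate into the carbonyl and steady the planar ketone. That help would be lost as C1 turned saturated, and the barrier would go up with it. The forecaster concluded that the 1,3-dioxolan-2-yl member should have the lower barrier. It also guessed how big the gap would be.

Now the energies. Unless the sentence names something else, read every energy as electronic energy at ωB97M-V/def2-TZVP on geometries from B3LYP-D3(BJ)/def2-SVP in the gas phase and every barrier as measured from the separated molecules. The blind forecast that the 1,3-dioxolan-2-yl member would have the lower barrier holds: the barrier in electronic energy above the separated molecules at ωB97M-V/def2-TZVP//B3LYP-D3(BJ)/def2-SVP in the gas phase for the 1,3-dioxolan-2-yl member, 20.1 kcal/mol, is lower than that for the cyclopropyl member, 26.4 kcal/mol. On the size of the gap, the blind forecast of 4.0 kcal/mol for the gap by which the 1,3-dioxolan-2-yl member would lie below the other, both barriers taken in electronic energy above the separated molecules at ωB97M-V/def2-TZVP//B3LYP-D3(BJ)/def2-SVP in the gas phase, came out 2.3 kcal/mol too small. Stated from one member to the other, the barrier in electronic energy above the separated molecules at ωB97M-V/def2-TZVP//B3LYP-D3(BJ)/def2-SVP in the gas phase of the cyclopropyl member lies 6.3 kcal/mol above that of the 1,3-dioxolan-2-yl member.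

Next I open each transition state. The bond orders are of Wiberg's kind, in the IAO basis, at B3LYP-D3(BJ)/def2-SVP. The varied group stands on C1. The next bond I ask about is H9-C1, and H9-C9 is its partner on the travelling H9. Across the pair, the two members are about the same in the mean share of their change in bond order that the four forming and breaking bonds have made, the share of its change in bond order that H9-C1 has made and the share of its change in bond order that H9-C9 has made, all at the transition state. I stay with H9: H9-C9 and H9-C1 are about equally far along at the transition state of the 1,3-dioxolan-2-yl member.

Now the other hydrogen. H5 sits on O5 in the alcohol and ends on O8. I take the forming bond: the share of its change in bond order that H5-O8 has made at the transition state of the 1,3-dioxolan-2-yl member, 42%, is smaller than that at the transition state of the cyclopropyl member, 49%. Then the breaking bond: the share of its change in bond order that O5-H5 has made at the transition state of the 1,3-dioxolan-2-yl member, 41%, is smaller than that at the transition state of the cyclopropyl member, 49%. I check each member on its own. H5-O8 and O5-H5 are about equally far along at the transition state of the 1,3-dioxolan-2-yl member. H9-C1, H5-O8, H9-C9 and O5-H5 are about equally far along at the transition state of the cyclopropyl member.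

Evenness is my next question. The synchronicity at the transition state of the cyclopropyl member, 0.98, is larger than that at the transition state of the 1,3-dioxolan-2-yl member, 0.92. And the place on the path? The transition state is central in both members.

Then I go to where the step ends. It ends at `CC=O` and `O[C@@H](C1OCCO1)C(F)(F)F` in one member, with `O[C@@H](C1CC1)C(F)(F)F` in place of that alcohol in the other. The reaction energy in electronic energy between the separate, relaxed molecules of the two sides at ωB97M-V/def2-TZVP//B3LYP-D3(BJ)/def2-SVP in the gas phase for the 1,3-dioxolan-2-yl member, -12.3 kcal/mol, is lower than that for the cyclopropyl member, -2.7 kcal/mol.

One last comparison of barriers remains. The barrier in electronic energy above the separated molecules at B3LYP-D3(BJ)/def2-SVP in the gas phase for the cyclopropyl member, 16.8 kcal/mol, is higher than that for the 1,3-dioxolan-2-yl member, 10.0 kcal/mol.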